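`FC(F)[C:8]#[N+:7][S-:9].C[C:4](C)=[CH:2]c1ccco1`

A difluoromethyl group sits on C8 of the dipole `FC(F)[C:8]#[N+:7][S-:9]`. C8 is drawn triple-bonded to N7, which bears the formal positive charge, and S9 at the far end bears the formal negative charge. The alkene `C[C:4](C)=[CH:2]c1ccco1` has its double bond between C2 and C4. C4 bears two methyl groups, while C2 bears one hydrogen and a furyl ring, attached through the ring carbon next to oxygen.

C8 and S9 must each bond to one alkene carbon, so two pairings exist. On the methyl-bearing carbon at carbon path, C8-C4 forms and S9-C2 forms: `FC(F)[C:8]#[N+:7][S-:9].C[C:4](C)=[CH:2]c1ccco1>>C[C:4]1(C)[C:8](C(F)F)=[N:7][S:9][C@H:2]1c1ccco1`. Its product `C[C:4]1(C)[C:8](C(F)F)=[N:7][S:9][C@H:2]1c1ccco1` has the two methyl groups on the ring carbon attached to C8 and the furyl ring on the ring carbon attached to sulfur. On the methyl-bearing carbon at sulfur path, C8-C2 forms and S9-C4 forms: `FC(F)[C:8]#[N+:7][S-:9].C[C:4](C)=[CH:2]c1ccco1>>C[C:4]1(C)[S:9][N:7]=[C:8](C(F)F)[C@@H:2]1c1ccco1`. Its product `C[C:4]1(C)[S:9][N:7]=[C:8](C(F)F)[C@@H:2]1c1ccco1` has the two methyl groups on the ring carbon attached to sulfur and the furyl ring on the ring carbon attached to C8. Both products are drawn with a five-membered ring that holds sulfur and nitrogen side by side. In both paths C2-C4 drops to a single bond. C8-N7 is drawn triple in the dipole and double in both products.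

The forecaster reasoned that the difluoromethyl group would make the dipole a good acceptor. It argued that the furyl ring and the two methyl groups would push the alkene's density in opposite directions, and that the orbital argument would be nearly balanced. The forecaster judged that bond lengths and the room around the new bonds would then decide. A bond between C8 and the fully substituted C4 should press the methyl groups against the difluoromethyl group. A longer bond to sulfur should tolerate a quaternary partner with much less trouble. The two methyl groups on C4 were expected to stabilize the developing character there during attack of C8 on C2. The forecaster expected that the methyl-bearing carbon at sulfur path would have the lower barrier. It guessed a value for the gap as well.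

In the calculation, energies are given in electronic energy at ωB97M-V/def2-TZVP//B3LYP-D3(BJ)/def2-SVP in the gas phase, unless something else is named, and a barrier is counted from the separated molecules. The blind forecast that the methyl-bearing carbon at sulfur path would have the lower barrier holds: the barrier in electronic energy above the separated molecules at ωB97M-V/def2-TZVP//B3LYP-D3(BJ)/def2-SVP in the gas phase on the methyl-bearing carbon at sulfur path, 7.5 kcal/mol, is lower than that on the methyl-bearing carbon at carbon path, 9.4 kcal/mol. As to the size of the gap, the blind forecast of 3.0 kcal/mol for the gap by which the methyl-bearing carbon at sulfur path would lie below the other, both barriers taken in electronic energy above the separated molecules at ωB97M-V/def2-TZVP//B3LYP-D3(BJ)/def2-SVP in the gas phase, came out 1.1 kcal/mol too large, which counts as a hit.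

Each saddle point can be read through its forming bonds, and by bond order is meant the Wiberg bond order in the IAO basis, at B3LYP-D3(BJ)/def2-SVP. The pairing of C8 with C4 gives a saddle point with 2.21 Å for C8-C4 and 3.07 Å for S9-C2 at the transition state of the methyl-bearing carbon at carbon path. The two forming bonds have made 24% of their change in bond order on average. The other pairing, C8 with C2 and S9 with C4, has 2.20 Å for C8-C2 and 2.83 Å for S9-C4 at the transition state of the methyl-bearing carbon at sulfur path. The two forming bonds have made 28% of their change in bond order on average.

At ωB97M-V/def2-TZVP, the methyl-bearing carbon at sulfur path is favoured over the methyl-bearing carbon at carbon path, of the paths computed. The barrier in electronic energy above the separated molecules at ωB97M-V/def2-TZVP//B3LYP-D3(BJ)/def2-SVP in the gas phase of the methyl-bearing carbon at carbon path lies 1.9 kcal/mol above that of the methyl-bearing carbon at sulfur path.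

How evenly do the two forming bonds advance? The synchronicity at the transition state of the methyl-bearing carbon at carbon path, 0.72, is smaller than that at the transition state of the methyl-bearing carbon at sulfur path, 0.92. And how far have they come? The mean share of their change in bond order that the two forming bonds have made at the transition state of the methyl-bearing carbon at sulfur path, 28%, and that at the transition state of the methyl-bearing carbon at carbon path, 24%, are about the same. On the position of the saddle points along the path, the transition state is early in both paths. As for the products, the reaction energy in electronic energy between the separate, relaxed molecules of the two sides at ωB97M-V/def2-TZVP//B3LYP-D3(BJ)/def2-SVP in the gas phase on the methyl-bearing carbon at sulfur path, -58.4 kcal/mol, and that on the methyl-bearing carbon at carbon path, -57.8 kcal/mol, are about the same.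

Only one of the two levels tried names that path. At the level of the geometries, the order of the two paths reads differently: the barrier in electronic energy above the separated molecules at B3LYP-D3(BJ)/def2-SVP in the gas phase on the methyl-bearing carbon at carbon path, 1.4 kcal/mol, is lower than that on the methyl-bearing carbon at sulfur path, 3.1 kcal/mol.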